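I start with the drawing, `C[C:6]([O:4][C@H:8](c1ccco1)[CH:2]=[CH2:3])=[CH2:1]`. O4 links two carbons. On one side is C6, which bears a methyl group and is doubly bonded to the methylene end C1. On the other side is C8, a stereocentre that bears a furan ring and the vinyl group made of C2 and C3. I count round: C1, C6, O4, C8, C2, C3. Six atoms, with a double bond at each end of the chain.

Now the product, `C[C:6](=[O:4])[CH2:1][CH2:3]/[CH:2]=[CH:8]/c1ccco1`. C1-C3 forms. O4-C8 breaks. C6-O4 rises to a double bond, and I read a methyl ketone there. C8-C2 rises to a double bond next to the furan ring. C1-C6 drops to a single bond. C2-C3 drops to a single bond. One bond forms and one breaks, all in the same step.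

What does the saddle point look like? In the calculation the reacting atoms form a ring of six atoms there, in a boat shape. The saddle point and the minima on both sides were optimised at B3LYP-D3(BJ)/def2-SVP. Every other level is a single point on those structures.

My questions are these. How high is the barrier at the level that found the geometries? What do the other two levels give for it? How far does each stand from the first number?

I need a convention before any energy: what follows is electronic energy at B3LYP-D3(BJ)/def2-SVP in the gas phase wherever nothing else is named, with each barrier counted from the reactant at its lowest located minimum.

I take the barriers one level after another: keeping the structures of the saddle point and of the minima on both sides as B3LYP-D3(BJ)/def2-SVP gave them, the barrier in electronic energy above the reactant at its lowest located minimum in the gas phase is 21.7 kcal/mol at B3LYP-D3(BJ)/def2-SVP, 24.5 kcal/mol at PBE0-D3(BJ)/def2-TZVP and 30.7 kcal/mol at ωB97M-V/def2-TZVP.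

The reaction energies get their own look. At the geometry's own level I find a -27.4 kcal/mol reaction energy in electronic energy between the separate, relaxed molecules of the two sides at B3LYP-D3(BJ)/def2-SVP in the gas phase. The next level returns a -27.9 kcal/mol reaction energy in electronic energy between the separate, relaxed molecules of the two sides at PBE0-D3(BJ)/def2-TZVP//B3LYP-D3(BJ)/def2-SVP in the gas phase. The third level yields a -25.0 kcal/mol reaction energy in electronic energy between the separate, relaxed molecules of the two sides at ωB97M-V/def2-TZVP//B3LYP-D3(BJ)/def2-SVP in the gas phase.

Now the shifts of the barrier, in the same order of levels. Going from B3LYP-D3(BJ)/def2-SVP to PBE0-D3(BJ)/def2-TZVP//B3LYP-D3(BJ)/def2-SVP, in electronic energy in the gas phase, raises the barrier, counted from the reactant at its lowest located minimum, by 2.8 kcal/mol. Going from B3LYP-D3(BJ)/def2-SVP to ωB97M-V/def2-TZVP//B3LYP-D3(BJ)/def2-SVP, in electronic energy in the gas phase, raises the barrier, counted from the reactant at its lowest located minimum, by 9.0 kcal/mol.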